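In `C[O:5][C:6]Cl.COC[SiH:2](C)C>>COC[Si:2](C)(C)[C@@H:6](Cl)[O:5]C`, C6-Si2 and C6-H2 form and Si2-H2 breaks. C6 has two neighbours on the left, O5 and a chlorine atom, and four on the right: O5, the chlorine atom, Si2 and the former H2. Si2 keeps its two methyl groups and its methoxymethyl group, and C6 takes the place of H2 on it. As drawn, from left to right, this step is an insertion of a singlet carbene into the Si-H bond of a hydrosilane.

At which level were the structures found, and how high is the saddle point above the two separate molecules? The saddle point and the minima on both sides were optimised at B3LYP-D3(BJ)/def2-SVP, and every other level is a single point on those geometries. The level is B3LYP-D3(BJ)/def2-SVP in the gas phase, the energies are given in electronic energy and a barrier is counted from the separated molecules, unless something else is named. For this insertion the calculation finds a barrier of 6.5 kcal/mol in electronic energy above the separated molecules at B3LYP-D3(BJ)/def2-SVP in the gas phase. Between the two sides of the reaction stands a reaction energy of -66.4 kcal/mol in electronic energy between the separate, relaxed molecules of the two sides at B3LYP-D3(BJ)/def2-SVP in the gas phase.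

What does each other level give for this same saddle point, and how far does its barrier stand from the value at the geometry's own level? The answers come one level at a time, starting with the two levels that share a basis set.

What comes out of B3LYP/6-31G(d)? The saddle point now lies at a barrier of 14.4 kcal/mol in electronic energy above the separated molecules at B3LYP/6-31G(d)//B3LYP-D3(BJ)/def2-SVP in the gas phase. The two sides of the reaction are separated by a reaction energy of -58.6 kcal/mol in electronic energy between the separate, relaxed molecules of the two sides at B3LYP/6-31G(d)//B3LYP-D3(BJ)/def2-SVP in the gas phase. Going from B3LYP-D3(BJ)/def2-SVP to B3LYP/6-31G(d)//B3LYP-D3(BJ)/def2-SVP, in electronic energy in the gas phase, raises the barrier, counted from the separated molecules, by 7.9 kcal/mol.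

And B3LYP-D3(BJ)/6-31G(d), on the same basis set? Here the step has a barrier of 7.4 kcal/mol in electronic energy above the separated molecules at B3LYP-D3(BJ)/6-31G(d)//B3LYP-D3(BJ)/def2-SVP in the gas phase. For the two sides the calculation has a reaction energy of -65.1 kcal/mol in electronic energy between the separate, relaxed molecules of the two sides at B3LYP-D3(BJ)/6-31G(d)//B3LYP-D3(BJ)/def2-SVP in the gas phase. Going from B3LYP-D3(BJ)/def2-SVP to B3LYP-D3(BJ)/6-31G(d)//B3LYP-D3(BJ)/def2-SVP, in electronic energy in the gas phase, moves the barrier, counted from the separated molecules, by 0.9 kcal/mol: the two values count as about the same.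

Three levels remain, and they share one basis set. What does PBE0-D3(BJ)/def2-TZVP give? The insertion comes out with a barrier of 4.8 kcal/mol in electronic energy above the separated molecules at PBE0-D3(BJ)/def2-TZVP//B3LYP-D3(BJ)/def2-SVP in the gas phase. Its two sides stand at a reaction energy of -67.0 kcal/mol in electronic energy between the separate, relaxed molecules of the two sides at PBE0-D3(BJ)/def2-TZVP//B3LYP-D3(BJ)/def2-SVP in the gas phase. Going from B3LYP-D3(BJ)/def2-SVP to PBE0-D3(BJ)/def2-TZVP//B3LYP-D3(BJ)/def2-SVP, in electronic energy in the gas phase, lowers the barrier, counted from the separated molecules, by 1.7 kcal/mol.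

What of ωB97M-V/def2-TZVP? The same structures now carry a barrier of 9.1 kcal/mol in electronic energy above the separated molecules at ωB97M-V/def2-TZVP//B3LYP-D3(BJ)/def2-SVP in the gas phase. The step as a whole has a reaction energy of -63.6 kcal/mol in electronic energy between the separate, relaxed molecules of the two sides at ωB97M-V/def2-TZVP//B3LYP-D3(BJ)/def2-SVP in the gas phase. Going from B3LYP-D3(BJ)/def2-SVP to ωB97M-V/def2-TZVP//B3LYP-D3(BJ)/def2-SVP, in electronic energy in the gas phase, raises the barrier, counted from the separated molecules, by 2.6 kcal/mol.

And ωB97X-D/def2-TZVP, the last of the six? Its value for the saddle point is a barrier of 10.4 kcal/mol in electronic energy above the separated molecules at ωB97X-D/def2-TZVP//B3LYP-D3(BJ)/def2-SVP in the gas phase. For the whole step it has a reaction energy of -63.7 kcal/mol in electronic energy between the separate, relaxed molecules of the two sides at ωB97X-D/def2-TZVP//B3LYP-D3(BJ)/def2-SVP in the gas phase. Going from B3LYP-D3(BJ)/def2-SVP to ωB97X-D/def2-TZVP//B3LYP-D3(BJ)/def2-SVP, in electronic energy in the gas phase, raises the barrier, counted from the separated molecules, by 3.9 kcal/mol.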